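In `[CH2:7]=[N+:2]=[N-:3].CN(c1ccccc1)[C:4]#[N:1]>>CN(c1ccccc1)[C:4]1=[N:1][N:3]=[N:2][CH2:7]1`, C7 bears two hydrogens and C4 bears a nitrogen that holds a methyl group and a phenyl group. As drawn, from left to right, this step is a 1,3-dipolar cycloaddition of a diazo compound to a nitrile.

What does each molecule bring to the step? The diazo compound `[CH2:7]=[N+:2]=[N-:3]` is a chain of three heavy atoms: the methylene carbon C7, then N2 with a formal positive charge, then the terminal N3 with a formal negative charge. C7 is double bonded to N2, and N2 is double bonded to N3. The nitrile `CN([C:4]#[N:1])c1ccccc1` brings a triple bond between C4 and N1. N1 is terminal and holds no other group. C4 is joined to the amine nitrogen, and that nitrogen carries the phenyl group directly.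

Which atoms become bonded, and which bonds change? C7 of the diazo compound bonds to C4 of the nitrile, and N3 bonds to N1. Two bonds form: C7-C4 and N3-N1. C7-N2 drops to a single bond, and C4-N1 drops to a double bond. N2-N3 is drawn as a double bond on both sides of the arrow. At the saddle point the reacting atoms form a ring of five atoms.

What is new in the product `CN([C:4]1=[N:1][N:3]=[N:2][CH2:7]1)c1ccccc1`? It holds a ring of five atoms, two carbons and three nitrogens, closed by the new bonds. C4 now bears the amine nitrogen and a double bond to N1, and C7 stands in the ring as a methylene carbon with its two hydrogens. N2 and N3 are neutral in the drawn product.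

Electronic energies in the gas phase, barriers from the separated molecules; both levels on geometries from B3LYP-D3(BJ)/def2-SVP. This step's barrier is 25.1 kcal/mol at B3LYP/def2-SVP and 19.2 kcal/mol at B3LYP-D3(BJ)/def2-SVP: it moves by -5.9 kcal/mol. Among the 51 steps of its class computed alike the median move is -6.7 kcal/mol; between -8.7 kcal/mol and -5.2 kcal/mol lie eight of ten: this step lies inside that span. What to allow for on a next step of this class computed alike: 2.0 kcal/mol around the barrier at B3LYP/def2-SVP with the class's median added, as in eight of ten or more of these steps. This step's own sum, 18.4 kcal/mol, misses its barrier at B3LYP-D3(BJ)/def2-SVP by 0.8 kcal/mol: within the allowance; taken as it is, the barrier at B3LYP/def2-SVP misses that at B3LYP-D3(BJ)/def2-SVP by 5.9 kcal/mol; this step is one of the 51 steps counted.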